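`NC(N)[CH2:7][CH2:2][NH2:8]`

Student: How far does the barrier of this fragmentation move when the level of theory is changed?

Tutor: Start with the ring in which the bonds change. At the saddle point the reacting atoms C7, C2 and H2 form a ring of three atoms. Read the step off the labelled reaction, `NC(N)[CH2:7][CH2:2][NH2:8]>>[NH2+:8]=[CH-:2].NC(N)[CH3:7]`. In the reactant `NC(N)[CH2:7][CH2:2][NH2:8]` the carbon C2 carries the hydrogen H2 and the amino nitrogen N8, and it is joined to the methylene carbon C7. Three bonds are redrawn. C2-H2 breaks. C7-H2 forms. C7-C2 breaks. So the hydrogen passes from one carbon to its neighbour while the link between the two carbons is cut, and the chain falls into two molecules: `[CH3:7]C(N)N`, in which C7 has become a methyl carbon, and `[CH-:2]=[NH2+:8]`, drawn with a formal negative charge on C2 and a formal positive charge on N8. C2-N8, drawn single in the reactant, rises to a double bond in that fragment.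

The saddle point and the minima on both sides were optimised at B3LYP-D3(BJ)/def2-SVP; every other level is a single point on those geometries. That leaves your question in two parts. What does the dispersion term do to the climb? What does the change to the other level do to it?

A convention is needed before any energy: what follows is electronic energy at B3LYP-D3(BJ)/def2-SVP in the gas phase wherever nothing else is named, with each barrier counted from the minimum at the reactant end of the path.

Take the shifts before the barriers themselves. For the dispersion term the calculation gives a plain result: at B3LYP-D3(BJ)/def2-SVP, in electronic energy, the D3(BJ) dispersion term moves the barrier, counted from the minimum at the reactant end of the path, by 0.1 kcal/mol, which counts as about the same. For the other level the calculation gives this shift: in electronic energy in the gas phase, the change from B3LYP-D3(BJ)/def2-SVP to ωB97M-V/def2-TZVP//B3LYP-D3(BJ)/def2-SVP raises the barrier, counted from the minimum at the reactant end of the path, by 6.2 kcal/mol.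

Now the heights, in the same order of levels. According to the calculation, with the saddle point and the minima on both sides kept as optimised at B3LYP-D3(BJ)/def2-SVP, the barrier in electronic energy above the minimum at the reactant end of the path in the gas phase comes to 77.7 kcal/mol at B3LYP-D3(BJ)/def2-SVP, 77.8 kcal/mol at B3LYP/def2-SVP and 83.9 kcal/mol at ωB97M-V/def2-TZVP.

The last thing to ask is where the products lie, again level by level. With the geometry's own level the calculation gives a reaction energy of 47.5 kcal/mol in electronic energy between the minima at the two ends of the path at B3LYP-D3(BJ)/def2-SVP in the gas phase. Leaving out the dispersion term, it gives a reaction energy of 45.9 kcal/mol in electronic energy between the minima at the two ends of the path at B3LYP/def2-SVP//B3LYP-D3(BJ)/def2-SVP in the gas phase. For the remaining level it gives a reaction energy of 47.4 kcal/mol in electronic energy between the minima at the two ends of the path at ωB97M-V/def2-TZVP//B3LYP-D3(BJ)/def2-SVP in the gas phase.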